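`[cH:2]1[cH:1][n:10][n:4][cH:7][n:3]1.COC(=O)O[CH:9]=[CH2:6]>>COC(=O)O[C@H:9]1[C@@H:7]2[N:4]=[N:10][C@@H:1]([CH:2]=[N:3]2)[CH2:6]1`

`[cH:2]1[cH:1][n:10][n:4][cH:7][n:3]1.[CH2:6]=[CH2:9]>>[CH:2]1=[N:3][C@@H:7]2[N:4]=[N:10][C@H:1]1[CH2:6][CH2:9]2`

The two reactions shown share their class: either one, taken from left to right as drawn, is a Diels-Alder reaction of an azine with an alkene or allene.

Both reactions have the same six-membered azine ring on the left-hand side, with C1, C2, N3, C7, N4 and N10 around it, and in both it meets an alkene whose double bond joins C6 and C9. Each right-hand side is one molecule, a bridged bicycle with C1 and C7 as its bridgeheads. Two new bonds stand there that the left-hand side lacks: C1-C6 and C7-C9, which tie the alkene carbons across the ring. No link between two atoms is gone, but the bonding inside the old ring is redrawn. N10-N4 rises to a double bond, and so does C2-N3, while C1-N10, N4-C7, C2-C1 and C7-N3 each drop to a single bond. C6-C9 drops to a single bond as well, and those two carbons become a saturated two-atom bridge.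

The one change between the members is on C9. In the methoxycarbonyloxy member, C9 carries the methoxycarbonyloxy group, attached through oxygen, on the alkene on the left and on the bridge on the right. In the hydrogen member, that position holds a hydrogen. Either way, the group sits directly on an atom whose bonds change, and on the right-hand side that atom is bonded to the bridgehead C7 and to C6.

Two reaction energies within 1.0 kcal/mol of each other are too close to call; otherwise the more negative one is named as the lower; the reaction energies compared are electronic ones, from the single level B3LYP-D3(BJ)/def2-SVP; for both members the reaction energy is taken between the separate, relaxed molecules of the two sides, right-hand side less left-hand side; reactants and products keep their gas-phase structures, and the solvent model is applied to these in a single-point calculation.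

In the gas phase, -14.8 kcal/mol is computed as the reaction energy of the methoxycarbonyloxy member, -18.0 kcal/mol as that of the hydrogen member; the difference comes to 3.2 kcal/mol, and the lower value belongs to the hydrogen member.

The methoxycarbonyloxy member's reaction energy in a conductor-like polarizable continuum model of acetonitrile amounts to -13.9 kcal/mol, the hydrogen member's to -17.3 kcal/mol; the difference comes to 3.4 kcal/mol, and the lower value belongs to the hydrogen member.

The hydrogen member's reaction energy less the methoxycarbonyloxy member's equals the energy of an exchange on paper, in which the hydrogen member's reaction runs forwards and the methoxycarbonyloxy member's backwards.

From the gas phase to the conductor-like model of acetonitrile, +0.9 kcal/mol is the shift of the methoxycarbonyloxy member's reaction energy and +0.7 kcal/mol that of the hydrogen member's; that takes the difference from -3.2 kcal/mol to -3.4 kcal/mol: a change of 0.2 kcal/mol.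

For 319 counted pairs from 277 reactions of the class, a reaction energy shifts by 1.5 kcal/mol in the median, a difference by 0.7 kcal/mol (sizes only); eight in ten differences change by 1.3 kcal/mol at most; 233 pairs can be ranked in the gas phase, and in the conductor-like model of acetonitrile the ranking is unchanged in 207, reversed in none and lost, as too close, in 26; the pairs counted for the class include this pair.

For a pair of the class that was not counted, take the difference in the conductor-like model of acetonitrile to be its value in the gas phase: within 1.3 kcal/mol of that value eight times out of ten; in 207 of the 233 ranked pairs the lower member stays the same; one reaction energy alone shifts by 1.5 kcal/mol in the median, at least double the 0.7 kcal/mol of a difference; agreement between the two settings is counted; the accuracy of the continuum model is a separate matter.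

In this pair the difference changes by 0.2 kcal/mol, within the rule's 1.3 kcal/mol; the hydrogen member stays the lower member, in the gas phase and in the conductor-like model of acetonitrile.

How often such an estimate holds was counted on some computed cases of the class; for further cases it may hold less often.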